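`CC(=O)O/[CH:5]=[CH:4]/[CH:9]=[CH2:8].O=C[C:3](Br)=[CH2:7]`

The ring of six reacting atoms at the saddle point runs C3, C7, C5, C4, C9, C8 and back to C3, in this reaction: `CC(=O)O/[CH:5]=[CH:4]/[CH:9]=[CH2:8].O=C[C:3](Br)=[CH2:7]>>CC(=O)O[C@H:5]1[CH:4]=[CH:9][CH2:8][C@@:3](Br)(C=O)[CH2:7]1`. The step drawn here, read from left to right, is a Diels-Alder reaction. The diene `[CH2:8]=[CH:9]/[CH:4]=[CH:5]/OC(C)=O` is a four-carbon chain with the double bonds C4-C5 and C8-C9, linked by the single bond C9-C4. C8 is a methylene end; C5 carries one hydrogen and the oxygen of the acetoxy group. The other molecule, `[CH2:7]=[C:3](Br)C=O`, brings the double bond C3-C7: C7 is a methylene end, and C3 carries bromine and a formyl group. Two bonds form: C8-C3 forms between the methylene end of the diene and the bromine-bearing carbon, and C5-C7 forms between the acetoxy-bearing carbon and the second methylene end. C4-C5, C8-C9 and C3-C7 each drop to a single bond, and C9-C4 rises to a double bond. New in the product `CC(=O)O[C@H:5]1[CH:4]=[CH:9][CH2:8][C@@:3](Br)(C=O)[CH2:7]1` is a six-membered carbon ring; C3 now bears bromine, the formyl group, C7 and C8, and C5 bears the acetoxy group, a hydrogen, C4 and C7. Shape at the saddle point, for my notes: endo, with formyl as the reference group, and s-cis at the carbonyl group on C3. In this class two molecules meet at the saddle point; level, geometries and harmonic frequencies: B3LYP-D3(BJ)/def2-SVP, gas phase; both barriers count from the separated molecules. No vibration is ever at rest; what all of them keep at absolute zero is the zero-point energy, and its change enters the barrier. This step's barrier: 8.3 kcal/mol in electronic energy, 10.0 kcal/mol with zero-point energy; the correction is +1.7 kcal/mol. Four in five of 3,922 counted steps of the class show a correction from +1.3 kcal/mol to +2.1 kcal/mol, median +1.7 kcal/mol; this step's correction lies inside that range. To estimate a further step of this class, add 1.7 kcal/mol to its electronic barrier and expect to be within 0.4 kcal/mol, as for at least four in five counted steps. Applied here the rule yields 10.0 kcal/mol, the calculation 10.0 kcal/mol; that leaves 0.0 kcal/mol, which is inside the margin.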